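Take `N#C[C:8]#[N+:2][O-:7].O=C[C:9](Br)=[CH2:6]>>N#C[C:8]1=[N:2][O:7][C@:9](Br)(C=O)[CH2:6]1`: the bonds you have to make are C8-C6 and O7-C9.

As drawn, from left to right, this step is a 1,3-dipolar cycloaddition of a nitrile oxide to an alkene.

What do you start from? On one side stands the nitrile oxide `N#C[C:8]#[N+:2][O-:7]`. Read it along its chain: a cyano group, then C8, then N2, then O7. C8 and N2 share a triple bond, N2 carries a formal positive charge, and O7, joined to N2 alone, carries a formal negative charge. On the other side stands the alkene `[CH2:6]=[C:9](Br)C=O`. Its double bond joins C9 to C6. C6 is a methylene end with two hydrogens and nothing else. C9 carries a bromine atom and an aldehyde group.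

Which end of the alkene meets which end of the chain? As drawn, the methylene carbon C6 joins C8, and C9 joins O7. Is anything broken outright? Nothing is: as drawn, every atom stays joined to the neighbours it had. C8-N2 drops to a double bond, and C6-C9 drops to a single bond. The formal charges on N2 and O7 are gone in the product.

What do you get? The product is `N#C[C:8]1=[N:2][O:7][C@:9](Br)(C=O)[CH2:6]1`, with a new five-membered ring closed through C8, N2, O7, C9 and C6. C8 keeps its cyano group and now bears C6. O7 now stands between N2 and C9, and C6 is a methylene link between C8 and C9. C9 is a stereocentre, drawn with one configuration, and bears bromine, the aldehyde group, O7 and C6.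

Geometries from B3LYP-D3(BJ)/def2-SVP; on them electronic energies in the gas phase, barriers from the separated molecules. Between B3LYP-D3(BJ)/def2-SVP and B3LYP-D3(BJ)/def2-TZVP this step's barrier moves by +2.5 kcal/mol: from 7.6 kcal/mol to 10.1 kcal/mol. Over 1,453 steps of the class, computed alike, that change has a median of +2.9 kcal/mol; its middle eight tenths run from +2.1 kcal/mol to +4.0 kcal/mol: this step lies inside that span. The barrier at B3LYP-D3(BJ)/def2-SVP with the class's median added came within 1.1 kcal/mol of the barrier at B3LYP-D3(BJ)/def2-TZVP in eight of ten or more of these steps: allow for as much on a next step of the class. For this step the sum is 10.5 kcal/mol and the barrier at B3LYP-D3(BJ)/def2-TZVP 10.1 kcal/mol: 0.4 kcal/mol apart, within the allowance.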